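Bonds to make and break in `CCOc1ccc(/[N:2]=[CH:5]/[C:3](C)=[N+:6]=[N-:1])cc1>>CCOc1ccc(-[n:2]2[cH:5][c:3](C)[n:6][n:1]2)cc1`: one to make, N2-N1, and none to break. As drawn, from left to right, this step is a ring closure of an alpha-diazoimine to a 1,2,3-triazole. Start with the reactant, a neutral open chain that runs N2, C5, C3, N6, N1. N2 is the imine nitrogen. It is double-bonded to C5, and its other substituent is a phenyl ring with an ethoxy group para to it. C5 carries one hydrogen and is singly bonded to C3. C3 carries a methyl group and is double-bonded to N6, the diazo nitrogen with the formal positive charge. N6 is double-bonded to N1, the terminal nitrogen with the formal negative charge, and N1 has no other substituent. Note for later: the two ends of the chain are N1 and N2, and the new N2-N1 bond joins them. Now the product, taking one Kekulé drawing of its ring. N2-C5 drops to a single bond. C5-C3 rises to a double bond, and C3-N6 drops to a single bond. The ring of the product has five members, three nitrogens and two carbons. Its three nitrogens stand in a row, with N1 between N2 and N6. The product carries no formal charges, and the aryl group now stands on a ring nitrogen. Every barrier here is an electronic energy at B3LYP-D3(BJ)/def2-SVP; the structures are the gas-phase ones throughout, and a solvent model is laid on them in single-point calculations; the zero of every barrier is the minimum at the reactant end of the path. For this step a barrier of 6.6 kcal/mol in the gas phase stands beside one of 7.3 kcal/mol in a conductor-like polarizable continuum model of acetonitrile: the change of medium shifts the barrier by +0.7 kcal/mol. In the class as counted, 39 steps, eight of ten shifts lie from +0.7 kcal/mol to +1.0 kcal/mol, around a median of +0.8 kcal/mol; this step, itself counted, lies at the lower edge of that span. Should a further step of the class come up, add 0.8 kcal/mol to the value in the gas phase, and the result estimates that step's barrier in the conductor-like model of acetonitrile, in most cases within 0.2 kcal/mol, the farthest that the span runs from its median; the margin speaks of the shift alone and leaves open whether the continuum model is right. With this step's own numbers the rule reads 6.6 kcal/mol plus 0.8 kcal/mol, or 7.4 kcal/mol; in the conductor-like model of acetonitrile the calculation finds 7.3 kcal/mol, and that leaves 0.1 kcal/mol, inside the margin; had nothing been added, 0.7 kcal/mol would lie between the two.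

How often such an estimate holds was counted on some computed cases of the class; for further cases it may hold less often.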